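The forecaster reasoned that a ketene was meeting an aldehyde carbonyl to give a four-membered lactone ring. Partner A is `O=[C:4]=[CH:5]Cl`, which bears C4 and C5, and partner B is `CCOC[CH:2]=[O:6]`, which bears C2 and O6. Chlorine is bonded to C5, and the ethoxymethyl group is bonded to C2. Two bonds have to form, C5-C2 and C4-O6, while C5-C4 and C2-O6 each drop to a single bond.

The forecaster reasoned that C4 should be the electrophilic centre and that O6 should attack it. It thought C5 should then bond to C2 in a closure that would trail the oxygen attack. It expected C4-O6 to be fairly well developed at the transition state, and it expected C5-C2 to stay long. The forecaster thought the chlorine on C5 should make C4 more electrophilic and should lower the cost of the oxygen attack. The forecaster argued that nothing around the reacting pair would stabilise separated charge, and that a concerted alternative would be orbitally awkward. It reasoned that the entropic penalty of bringing two molecules together should come on top of that electronic cost. It pictured one bond as largely formed and the other as barely begun, and it concluded that the transition state would be central.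

Over to the calculation, starting with the shape of the path. The path runs in one stage, and its saddle point has a single imaginary frequency of 407i cm-1. Looking at the motion in that mode, of the stretching of the two forming bonds in the imaginary mode, C4-O6 makes up 77%, and of the stretching of the two forming bonds in the imaginary mode, C5-C2 makes up 23%.

Now the geometry of the saddle point, oxygen contact to begin with: the optimised structure has C4-O6 measuring 1.79 Å at the transition state. The forecast of 1.90 Å for C4-O6 was 0.11 Å too long, which counts as a hit. Turning to the carbon-carbon contact, the same structure has C5-C2 measuring 2.35 Å. The forecast of 2.40 Å for C5-C2 was 0.05 Å too long, which counts as a hit. For scale, the closed ring carries C5-C2 measuring 1.55 Å at the product end of the path and C4-O6 measuring 1.36 Å.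

Lengths only go so far, so on to the bonding. For these notes, the bond orders are of Wiberg's kind, in the IAO basis and the charges are IAO charges, at B3LYP-D3(BJ)/def2-SVP. The new contacts come out with a C4-O6 bond order of 0.42 at the transition state and a C5-C2 bond order of 0.26. The two drawn double bonds come out with a C5-C4 bond order of 1.38 and a C2-O6 bond order of 1.42. How far along is that? C4-O6 has covered 40% of the way to its product bond order, and C5-C2 has covered 26% of the way to its product bond order. The two forming bonds have made 33% of their change in bond order on average. The blind forecast that the transition state would be central does not hold: the transition state is early.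

How much charge crosses between the partners? Partner B has given up 0.04 e of charge at the transition state, and partner A has taken up 0.04 e of charge at the transition state.

Energies next. What follows is free energy (low modes after Grimme, 1 M) at ωB97M-V/def2-TZVP on geometries from B3LYP-D3(BJ)/def2-SVP in the gas phase wherever nothing else is named, with each barrier counted from the separated molecules. Partner A brings the HOMO of partner A at -6.6 eV at B3LYP-D3(BJ)/def2-SVP and the LUMO of partner A at -2.2 eV at B3LYP-D3(BJ)/def2-SVP. Partner B brings the HOMO of partner B at -6.9 eV at B3LYP-D3(BJ)/def2-SVP and the LUMO of partner B at -1.0 eV at B3LYP-D3(BJ)/def2-SVP. Which pairing of orbitals lies closer? The gap from the HOMO of partner A to the LUMO of partner B at B3LYP-D3(BJ)/def2-SVP, 5.5 eV, is larger than the gap from the HOMO of partner B to the LUMO of partner A at B3LYP-D3(BJ)/def2-SVP, 4.7 eV.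

The whole step carries a reaction energy in free energy (low modes after Grimme, 1 M) between the separate, relaxed molecules of the two sides at ωB97M-V/def2-TZVP//B3LYP-D3(BJ)/def2-SVP in the gas phase that comes to -20.5 kcal/mol.

What does it take to reach the saddle-point geometry? Partner A needs 18.2 kcal/mol of electronic energy to distort partner A into its transition-state shape at B3LYP-D3(BJ)/def2-SVP in the gas phase. Partner B needs 7.2 kcal/mol of electronic energy to distort partner B into its transition-state shape at B3LYP-D3(BJ)/def2-SVP in the gas phase. Once distorted, the two meet with an electronic interaction energy of -13.3 kcal/mol between the two distorted partners at the transition state at B3LYP-D3(BJ)/def2-SVP in the gas phase. The 18.2 kcal/mol of electronic energy to distort partner A, the 7.2 kcal/mol of electronic energy to distort partner B and the electronic interaction energy of -13.3 kcal/mol between them add up to the barrier of 12.1 kcal/mol in electronic energy above the separated molecules at B3LYP-D3(BJ)/def2-SVP in the gas phase.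

Last item for these notes: the calculation arrives at a barrier in free energy (low modes after Grimme, 1 M) above the separated molecules at ωB97M-V/def2-TZVP//B3LYP-D3(BJ)/def2-SVP in the gas phase that comes to 31.9 kcal/mol. The blind forecast of 30.0 kcal/mol for the barrier in free energy (low modes after Grimme, 1 M) above the separated molecules at ωB97M-V/def2-TZVP//B3LYP-D3(BJ)/def2-SVP in the gas phase was 1.9 kcal/mol too low, which counts as a hit.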